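We put the step on the board, `C[c:5]1[n:6][n:7][n:4](C2CC2)[n:8]1>>C[C:5]#[N+:8][N-:4]C1CC1.[N:6]#[N:7]`, and start with the bonds: C5-N6 and N4-N7 are the two that break, and no pair of atoms that stands apart on the left ends up bonded on the right. The ring on the left has five atoms, in the sequence C5, N6, N7, N4, N8, with a methyl group on C5 and a cyclopropyl group on N4. On the right, C5-N8 and N7-N6 are both drawn as triple bonds. C5 keeps its methyl group and N4 keeps its cyclopropyl group, and between them sits N8, the one ring nitrogen that stays bonded to both. N8 carries a formal positive charge there and N4 a formal negative one. As drawn, from left to right, this step is a loss of dinitrogen from a 2,5-disubstituted tetrazole to a nitrile imine.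

Our geometries all come from one place: the saddle point and the minima on both sides are optimised at B3LYP-D3(BJ)/def2-SVP, in the gas phase, and every other level on the board is a single point on those geometries. What do we ask of this step? How high does the saddle point stand above the tetrazole? What is the reaction energy? And how far does each number differ from one level to the next?

Barriers are counted from the reactant at its lowest located minimum; unless something else is named they are given in electronic energy, in the gas phase, at B3LYP-D3(BJ)/def2-SVP. For this saddle point the calculation finds a barrier in electronic energy above the reactant at its lowest located minimum at B3LYP-D3(BJ)/def2-SVP in the gas phase that comes to 43.8 kcal/mol. We keep the basis set of the optimisation for the next two entries on the board. The first entry is a barrier in electronic energy above the reactant at its lowest located minimum at B3LYP/def2-SVP//B3LYP-D3(BJ)/def2-SVP in the gas phase that comes to 44.0 kcal/mol, and the second is a barrier in electronic energy above the reactant at its lowest located minimum at PBE0-D3(BJ)/def2-SVP//B3LYP-D3(BJ)/def2-SVP in the gas phase that comes to 52.6 kcal/mol. Now the basis set changes as well. We write down a barrier in electronic energy above the reactant at its lowest located minimum at M06-2X/6-311+G(d,p)//B3LYP-D3(BJ)/def2-SVP in the gas phase that comes to 49.7 kcal/mol. The final line of this column carries a barrier in electronic energy above the reactant at its lowest located minimum at ωB97M-V/def2-TZVP//B3LYP-D3(BJ)/def2-SVP in the gas phase that comes to 51.1 kcal/mol.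

Now the second column, with the two products apart from each other. We begin it with a reaction energy in electronic energy between the separate, relaxed molecules of the two sides at B3LYP-D3(BJ)/def2-SVP in the gas phase that comes to 27.1 kcal/mol. Next to it we note a reaction energy in electronic energy between the separate, relaxed molecules of the two sides at B3LYP/def2-SVP//B3LYP-D3(BJ)/def2-SVP in the gas phase that comes to 23.0 kcal/mol, and then a reaction energy in electronic energy between the separate, relaxed molecules of the two sides at PBE0-D3(BJ)/def2-SVP//B3LYP-D3(BJ)/def2-SVP in the gas phase that comes to 37.4 kcal/mol. The two entries with the changed basis set are a reaction energy in electronic energy between the separate, relaxed molecules of the two sides at M06-2X/6-311+G(d,p)//B3LYP-D3(BJ)/def2-SVP in the gas phase that comes to 26.0 kcal/mol and a reaction energy in electronic energy between the separate, relaxed molecules of the two sides at ωB97M-V/def2-TZVP//B3LYP-D3(BJ)/def2-SVP in the gas phase that comes to 27.8 kcal/mol.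

We return to the barriers and set each entry beside the one from the optimisation, in the same order as before. At B3LYP-D3(BJ)/def2-SVP, in electronic energy, the D3(BJ) dispersion term moves the barrier, counted from the reactant at its lowest located minimum, by 0.2 kcal/mol, which counts as about the same. With the first basis set still on the board, going from B3LYP-D3(BJ)/def2-SVP to PBE0-D3(BJ)/def2-SVP//B3LYP-D3(BJ)/def2-SVP, in electronic energy in the gas phase, raises the barrier, counted from the reactant at its lowest located minimum, by 8.8 kcal/mol. Turning to the entries with the changed basis set, going from B3LYP-D3(BJ)/def2-SVP to M06-2X/6-311+G(d,p)//B3LYP-D3(BJ)/def2-SVP, in electronic energy in the gas phase, raises the barrier, counted from the reactant at its lowest located minimum, by 5.9 kcal/mol. And for the final entry, going from B3LYP-D3(BJ)/def2-SVP to ωB97M-V/def2-TZVP//B3LYP-D3(BJ)/def2-SVP, in electronic energy in the gas phase, raises the barrier, counted from the reactant at its lowest located minimum, by 7.3 kcal/mol.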